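`C/[N:5]=[N+:3](\C)[N-:7]C(=O)C(F)(F)F.CO[C:1]#[CH:6]>>CO[C:1]1=[CH:6][N:7](C(=O)C(F)(F)F)[N:3](C)[N:5]1C`

`COC(=O)[N-:7]/[N+:3](C)=[N:5]/C.CO[C:1]#[CH:6]>>COC(=O)[N:7]1[N:3](C)[N:5](C)[C:1](OC)=[CH:6]1`

The two reactions drawn here belong to one class: read from left to right, each is a 1,3-dipolar cycloaddition of an azimine to an alkyne.

The trifluoroacetyl member and the methoxycarbonyl member share the same alkyne: a methoxy group on C1, a lone hydrogen on C6, and a triple bond between them. They also share the chain of three nitrogens in the other partner. N5 carries a methyl group and is double-bonded to N3; N3 carries a second methyl group and the formal plus charge; N7 carries the formal minus charge. The bond work is the same in both. N5-C1 forms and N7-C6 forms, which ties the two ends of the nitrogen chain to the two alkyne carbons. N5-N3 drops to a single bond, and C1-C6 drops to a double bond. No bond breaks outright and no atom leaves, so each reaction simply joins two molecules into one. The one thing that differs is the group on N7. In the trifluoroacetyl member it is a carbonyl carrying a trifluoromethyl group; in the methoxycarbonyl member it is a carbonyl carrying a methoxy group. Either way the carbonyl carbon is bonded straight to N7, an atom that gains a bond in the reaction, so the change sits directly on a reacting atom. Each product is a neutral five-membered ring of C1, C6, N7, N3 and N5, with the methoxy group still on C1, a methyl group on each of N5 and N3, and the varied group still on N7.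

Each structure is the one optimised at B3LYP-D3(BJ)/def2-SVP, whatever the level of its energy; either member's barrier starts from the separated molecules; a gap is called only where it is larger than 1.0 kcal/mol; every barrier below is an electronic energy in the gas phase.

At M06-2X/def2-TZVP the barrier is 12.6 kcal/mol for the trifluoroacetyl member and 13.0 kcal/mol for the methoxycarbonyl member; with 0.4 kcal/mol between the two, the barriers are too close to call.

The trifluoroacetyl member's barrier stands at 10.8 kcal/mol and the methoxycarbonyl member's at 12.0 kcal/mol at ωB97M-V/def2-TZVP, a gap of 1.2 kcal/mol with the trifluoroacetyl member as the lower.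

Set against M06-2X/def2-TZVP, ωB97M-V/def2-TZVP moves the trifluoroacetyl member's barrier by -1.8 kcal/mol and the methoxycarbonyl member's by -1.0 kcal/mol; the gap between the two, counted as the methoxycarbonyl member's barrier less the trifluoroacetyl member's, changes from +0.4 kcal/mol to +1.2 kcal/mol, by 0.8 kcal/mol.

Among 570 counted pairs that 377 reactions of the class form, the sizes of the moves have these medians: 1.0 kcal/mol for a barrier, 0.4 kcal/mol for a gap; for eight of ten gaps the move is 0.8 kcal/mol or less; of the 402 pairs whose gap is called at M06-2X/def2-TZVP, the order is kept at ωB97M-V/def2-TZVP by 358, turned round by none and too close to call for 44; the count holds this pair too.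

As for a further pair of this class, take the gap at M06-2X/def2-TZVP as the estimate of the gap at ωB97M-V/def2-TZVP, usually to within 0.8 kcal/mol; the barriers themselves move at least twice as far: 1.0 kcal/mol in the median against 0.4 kcal/mol; the 0.8 kcal/mol comes from the spread of the gaps' moves and holds nothing of the error of either level.

This pair's gap moves by 0.8 kcal/mol, within the 0.8 kcal/mol that eight of ten keep; too close to call at M06-2X/def2-TZVP, the pair's order is called at ωB97M-V/def2-TZVP: the trifluoroacetyl member has the lower barrier.

How often such an estimate holds was counted on some computed cases of the class; for further cases it may hold less often.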